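A: Read the reactant as drawn, `CO[C@H:5]1[CH:6]=C([O-])[N+:7]1=O`. It is a ring of four atoms. C5 carries a methoxy group and a hydrogen, and it is bonded to both C6 and N7. C6 is one end of a ring double bond whose other carbon bears a negatively charged oxygen. N7 has a formal positive charge and a double bond to an oxygen outside the ring.

B: And the product?

A: `CO/[CH:5]=[CH:6]\C(=O)[N:7]=O`, an open chain. C5-N7 breaks. C5-C6 rises to a double bond, and the double bond between C6 and the carbon bearing the charged oxygen drops to a single bond. The methoxy group stays on C5, the charged oxygen is drawn as a carbonyl oxygen, and N7 keeps its oxygen while the formal charges disappear.

B: One bond breaks and none forms, then. What does the saddle point look like?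

A: The reacting atoms form a ring of four atoms there. The saddle point and the minima on both sides of it were optimised at B3LYP-D3(BJ)/def2-SVP. Every other level is a single point on those same structures.

B: Then the open questions are these. How high is the climb out of the ring? How much energy comes back once the chain is open? How much does each answer move when the level changes? Fix the convention before any energy.

A: Here it is: barriers are counted from the minimum at the reactant end of the path; unless something else is named they are given in electronic energy, in the gas phase, at B3LYP-D3(BJ)/def2-SVP. For the opening of the ring the calculation finds a barrier of 8.6 kcal/mol in electronic energy above the minimum at the reactant end of the path at B3LYP-D3(BJ)/def2-SVP in the gas phase. Across the whole step there is a reaction energy in electronic energy between the minima at the two ends of the path at B3LYP-D3(BJ)/def2-SVP in the gas phase that comes to -9.2 kcal/mol.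

B: Take the closest name next, the one that differs only by the dispersion term.

A: That single point yields a barrier of 9.0 kcal/mol in electronic energy above the minimum at the reactant end of the path at B3LYP/def2-SVP//B3LYP-D3(BJ)/def2-SVP in the gas phase. As for the shift, in electronic energy in the gas phase, the change from B3LYP-D3(BJ)/def2-SVP to B3LYP/def2-SVP//B3LYP-D3(BJ)/def2-SVP moves the barrier, counted from the minimum at the reactant end of the path, by 0.3 kcal/mol, which counts as about the same. The two ends of the path are linked by a reaction energy in electronic energy between the minima at the two ends of the path at B3LYP/def2-SVP//B3LYP-D3(BJ)/def2-SVP in the gas phase that comes to -9.2 kcal/mol.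

B: Now the remaining level, where functional and basis set are both different.

A: The computed result is a barrier of 11.5 kcal/mol in electronic energy above the minimum at the reactant end of the path at M06-2X/def2-TZVP//B3LYP-D3(BJ)/def2-SVP in the gas phase. The step as a whole has a reaction energy in electronic energy between the minima at the two ends of the path at M06-2X/def2-TZVP//B3LYP-D3(BJ)/def2-SVP in the gas phase that comes to -11.9 kcal/mol.

B: And the barrier's shift against the geometry's own level?

A: Set against that level, in electronic energy in the gas phase, the change from B3LYP-D3(BJ)/def2-SVP to M06-2X/def2-TZVP//B3LYP-D3(BJ)/def2-SVP raises the barrier, counted from the minimum at the reactant end of the path, by 2.9 kcal/mol.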